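Two bonds have to be made in `F[C:5]([CH:9]=[CH2:1])=[CH2:4].C/[N:6]=[CH:8]/C1OCCO1>>C[N:6]1[CH2:4][C:5](F)=[CH:9][CH2:1][C@@H:8]1C1OCCO1`: C1-C8 and C4-N6. Look at the drawn structures and you find that C1-C9, C5-C4 and C8-N6 each drop to a single bond, while C9-C5 rises to a double bond. C5 bears the fluorine, N6 bears a methyl group, and C8 carries the five-membered ring with two oxygens. As drawn, from left to right, this step is a hetero-Diels-Alder reaction of a diene with a heterodienophile. The transition state is endo, and the reacting atoms form a ring of six atoms.

What is open? How high is the barrier to this step? And when you quote "the barrier", which number do you mean?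

Fix a convention, then: unless the sentence names something else, read every energy as electronic energy at ωB97M-V/def2-TZVP on geometries from B3LYP-D3(BJ)/def2-SVP in the gas phase and every barrier as measured from the separated molecules. From that start, the saddle point comes out at a barrier of 27.8 kcal/mol in electronic energy above the separated molecules at ωB97M-V/def2-TZVP//B3LYP-D3(BJ)/def2-SVP in the gas phase.

What happens once the molecules vibrate? Zero-point energy is the vibrational energy that a molecule keeps even at absolute zero. With that term included, the calculation has a barrier of 29.9 kcal/mol in electronic energy with zero-point energy above the separated molecules at ωB97M-V/def2-TZVP//B3LYP-D3(BJ)/def2-SVP in the gas phase.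

Does enthalpy move the number? The barrier, counted from the separated molecules, moves by 1.0 kcal/mol when enthalpy takes the place of electronic energy at B3LYP-D3(BJ)/def2-SVP in the gas phase: the two values count as about the same. On the enthalpy scale you read a barrier of 28.8 kcal/mol in enthalpy above the separated molecules at ωB97M-V/def2-TZVP//B3LYP-D3(BJ)/def2-SVP in the gas phase.

And free energy? The barrier, counted from the separated molecules, rises by 16.6 kcal/mol when free energy (harmonic, 1 atm) takes the place of electronic energy at B3LYP-D3(BJ)/def2-SVP in the gas phase. On that scale you read a barrier of 44.4 kcal/mol in free energy (harmonic, 1 atm) above the separated molecules at ωB97M-V/def2-TZVP//B3LYP-D3(BJ)/def2-SVP in the gas phase.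

What happens when the low modes get their own treatment? You then read a barrier of 44.3 kcal/mol in free energy (low modes after Grimme, 1 atm) above the separated molecules at ωB97M-V/def2-TZVP//B3LYP-D3(BJ)/def2-SVP in the gas phase.

Now switch the standard state. The harmonic treatment gives a barrier of 42.5 kcal/mol in free energy (harmonic, 1 M) above the separated molecules at ωB97M-V/def2-TZVP//B3LYP-D3(BJ)/def2-SVP in the gas phase. The treatment of the low modes gives a barrier of 42.4 kcal/mol in free energy (low modes after Grimme, 1 M) above the separated molecules at ωB97M-V/def2-TZVP//B3LYP-D3(BJ)/def2-SVP in the gas phase.

Where does the step lead? The path has a reaction energy of -28.6 kcal/mol in electronic energy between the minima at the two ends of the path at B3LYP-D3(BJ)/def2-SVP in the gas phase. The step has a reaction energy of -29.7 kcal/mol in electronic energy between the minima at the two ends of the path at ωB97M-V/def2-TZVP//B3LYP-D3(BJ)/def2-SVP in the gas phase.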